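`C[Si](C)(C)O[C:9]1=[CH:7][CH:5]=[CH:3]C1.N#C[C:6]#[CH:8]`

Take the drawing and read off the two bonds to be made, C9-C6 and C3-C8: `C[Si](C)(C)O[C:9]1=[CH:7][CH:5]=[CH:3]C1.N#C[C:6]#[CH:8]>>C[Si](C)(C)O[C@:9]12C[C@H:3]([CH:5]=[CH:7]1)[CH:8]=[C:6]2C#N`. As drawn, from left to right, this step is a Diels-Alder reaction with an alkyne as the dienophile. No atom loses a neighbour in this step, and what gives way elsewhere is bond type alone. The diene is `C[Si](C)(C)O[C:9]1=[CH:7][CH:5]=[CH:3]C1`, a five-membered carbon ring holding the double bonds C9-C7 and C5-C3, with a methylene carbon linking C3 and C9. The ends of the diene are C9 and C3. C9 carries the oxygen of a trimethylsilyl ether, and C3 carries one hydrogen. The alkyne is `[CH:8]#[C:6]C#N`, with its triple bond between C6 and C8. C6 carries the cyano group, and C8 carries one hydrogen. In the diene, C9-C7 drops to a single bond, C5-C3 drops to a single bond, and C7-C5 rises to a double bond. In the alkyne, C6-C8 goes from a triple to a double bond. At the transition state the reacting atoms form a ring of six atoms. In `C[Si](C)(C)O[C@:9]12[CH:7]=[CH:5][C@H:3]([CH:8]=[C:6]1C#N)C2` C9 bears the oxygen, the methylene carbon, C7 and C6, and C3 bears one hydrogen, the methylene carbon, C5 and C8, with the methylene carbon now a one-atom bridge between them. The class here is one where two molecules meet at the saddle point; the barriers stand above the separated molecules, and B3LYP-D3(BJ)/def2-SVP supplied energies, geometries and harmonic frequencies, for ideal gases at 298.15 K, 1 atm each. A free energy of activation holds more than the electronic barrier: the changes in zero-point energy and thermal enthalpy, and the entropy change times minus the temperature. This step's barrier: 2.2 kcal/mol in electronic energy, 15.7 kcal/mol in free energy; the correction is +13.5 kcal/mol. At the saddle point the two partners travel and tumble as one body; the free motion that is lost shows in the entropy term, +12.8 kcal/mol by itself. Counted over 377 of the class's steps, the correction has a median of +13.5 kcal/mol; the middle four fifths reach from +11.9 kcal/mol to +15.3 kcal/mol; the step told here lies inside that range. An estimate for a further step of the class: its electronic barrier and 13.5 kcal/mol on top, give or take 1.8 kcal/mol; at least four counted steps in five bear that out. On this step the rule predicts 15.7 kcal/mol, the calculation finds 15.7 kcal/mol, 0.0 kcal/mol away, inside the margin. On the same geometries the more reliable ωB97M-V/def2-TZVP gives this step an electronic barrier of 11.7 kcal/mol.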